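What can be read off the drawing before any number is asked for? The reactant `C=[CH:5][C:2](=C)[CH:3](N)[CH:4]=[CH2:6]` carries an amino group on C3. C3 is also joined to the vinyl group made of C4 and C6, and to C2. C2 bears a methylene end of its own and is bonded to C5, the inner carbon of a second vinyl group, and C5 holds H5. The products are `C=[C:5]=[C:2]=C` and `N/[CH:3]=[CH:4]\[CH3:6]`. Three bonds are made or cut. C6-H5 forms. H5-C5 breaks. C3-C2 breaks. On the way C5-C2 rises to a double bond, C3-C4 rises to a double bond, and C6-C4 drops to a single bond. The reacting atoms H5, C5, C2, C3, C4 and C6 close a ring of six at the transition state.

What would one expect from that alone? The forecaster reasoned that a hydrogen on a vinylic carbon is held tightly and that a cumulated chain is a costly fragment, so the barrier should exceed that of an ordinary hydrogen shift of this type. It thought that the lone pair on nitrogen would ease the cleavage at C3, but it judged that this relief would not offset the penalty. The forecaster argued that the hydrogen would have to be handed over before C5 and C2 could become cumulated, so it expected the new bond to hydrogen to change ahead of the carbon-carbon cleavage. The forecaster inferred that costly products should place the transition state late. It expected one pass with no resting place on the way.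

Before any value can be weighed, two conventions have to be known. On energies, barriers are counted from the minimum at the reactant end of the path; unless something else is named they are given in electronic energy, in the gas phase, at B3LYP-D3(BJ)/def2-SVP. On bonds, by bond order is meant the Wiberg bond order in the IAO basis, by charge the IAO charge.

Where do the three bonds stand at the start of the stretch, and what has been paid by then? In the calculation, 2% into the stretch of the path in which the bonds change, the electronic energy at B3LYP-D3(BJ)/def2-SVP in the gas phase stands at 22.8 kcal/mol above the minimum at the reactant end of the path; C6-H5 is 1.93 Å long (bond order 0.04), H5-C5 is 1.09 Å long (0.89), C3-C2 is 1.67 Å long (0.89).

The next thing to know is where the top lies. According to the calculation, the transition state comes at 62% of the stretch of the path in which the bonds change. On the position: the blind forecast that the transition state would be late holds: judged by how far the bond changes have come, the transition state is late.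

How high is that top? The calculation finds a barrier of 67.4 kcal/mol in electronic energy above the minimum at the reactant end of the path at B3LYP-D3(BJ)/def2-SVP in the gas phase. A second treatment on the same geometry yields a barrier of 77.5 kcal/mol in electronic energy above the minimum at the reactant end of the path at ωB97M-V/def2-TZVP//B3LYP-D3(BJ)/def2-SVP in the gas phase. On the height: the blind forecast of 50.0 kcal/mol for the barrier in electronic energy above the minimum at the reactant end of the path at B3LYP-D3(BJ)/def2-SVP in the gas phase came out 17.4 kcal/mol too low.

Which of its two carbon partners holds H5 at the top, C5 or C6? In the calculation, H5-C5 and C6-H5 are about equally far along at the transition state.

What remains of the old bonds beyond the top? The places to look at are H5 between its two carbons and the gap between C3 and C2. In the calculation, 74% into the stretch of the path in which the bonds change, the electronic energy at B3LYP-D3(BJ)/def2-SVP in the gas phase stands at 62.9 kcal/mol above the minimum at the reactant end of the path; C6-H5 is 1.15 Å long (bond order 0.79), H5-C5 is 1.72 Å long (0.14), C3-C2 is 2.35 Å long (0.15).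

Does the sequence of the bond changes come out clearly? For the new bond to hydrogen, C6-H5 is half changed at 61% of the stretch of the path in which the bonds change. For the carbon-carbon bond, C3-C2 is half changed at 51% of that stretch. On the sequence: the blind forecast that C6-H5 would change before C3-C2 along the path has the numbers leaning against it: they put C3-C2 ahead, though not by enough on every measure for a firm call.

Is there any pause along the way? On the shape of the path: the forecast that the path would run in one stage holds: along the path the bonds change in one stage.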